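Around the reacting atoms of `C/[CH:1]=[C:5](\O)[C:2](=O)[C:4]#N>>C[C@@H:1]1[C:2](=O)[C@@:5]1(O)[C:4]#N` the drawing shows a methyl group on C1, a hydroxyl group on C5, a carbonyl oxygen on C2 and a nitrogen triply bonded to C4. What changes in this step is this: two carbon-carbon bonds form, a carbon-carbon bond breaks and a carbon-carbon double bond becomes a single bond; the class of this step holds steps that start from one molecule, taken from a public data set and computed anew, that share one pattern of such changes with it. Of a structure only the changing bonds, and which of them have an atom in common, decide on membership; 10 non-hydrogen atoms is the largest member's size.

What is the starting molecule? It is an open chain with no ring. C1 is double-bonded to C5, C5 is joined to C2, and C2 is joined to C4. The molecule is an enol and an acyl cyanide in one.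

Which bonds change, and between which atoms? At the cyano carbon, C2-C4 breaks and C5-C4 forms. At the methyl-bearing carbon, C2-C1 forms and C5-C1 drops to a single bond. At the saddle point the reacting atoms C1, C2, C4 and C5 form a ring of four atoms.

What is new in the product? It holds a ring of three carbons, C1, C2 and C5, a cyclopropanone. C5 now bears both the hydroxyl group and the cyano group, C2 bears the carbonyl oxygen between its two ring bonds, and C1 bears the methyl group and a hydrogen.

Measured from the minimum at the reactant end of the path, the two barriers share one level, B3LYP-D3(BJ)/def2-SVP in the gas phase, which also gave geometries and harmonic frequencies; in this class one molecule passes through the saddle point. A barrier with zero-point energy is the electronic barrier plus the change in the energy that vibrations retain at absolute zero. In electronic energy the barrier is 96.0 kcal/mol, with zero-point energy 93.6 kcal/mol: this step's correction comes to -2.4 kcal/mol. 257 steps of the class are counted: their median correction is -2.0 kcal/mol, and four of five run from -3.1 kcal/mol to -1.3 kcal/mol; this step's correction lies inside that range. An estimate for a further step of the class: its electronic barrier with 2.0 kcal/mol taken off, give or take 1.1 kcal/mol; at least four counted steps in five bear that out. Tried on this step: 96.0 kcal/mol with 2.0 kcal/mol taken off comes to 94.0 kcal/mol; the calculation gives 93.6 kcal/mol: 0.4 kcal/mol off, inside the margin.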